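`C=C[C:4]([CH:5]=[CH2:3])=[O:7].C1C[CH:2]=[CH:8]O1`

Let us draw the ring on the board before anything else. Six atoms carry the whole change: C3, C5, C4 and O7 come from the dienone `C=C[C:4]([CH:5]=[CH2:3])=[O:7]`, while C2 and C8 come from the cyclic enol ether `C1C[CH:2]=[CH:8]O1`. At the transition state these six reacting atoms close a ring, and the arrangement is endo. The product we are heading for is `C=C[C:4]1=[CH:5][CH2:3][C@H:2]2CCO[C@H:8]2[O:7]1`.

We go round the ring bond by bond. C3-C2 forms, carbon to carbon. O7-C8 forms, and it joins the carbonyl oxygen to the carbon that already bears the ring oxygen of the enol ether. Inside the dienone, C3-C5 drops to a single bond, C5-C4 rises to a double bond, and C4-O7 drops to a single bond. In the enol ether, C2-C8 drops to a single bond. The second vinyl group on C4 stays as drawn on both sides of the arrow.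

Now we write our questions beside the ring. Do the two new bonds change together or one after the other? Where on the path does the transition state lie? How high is the barrier? We leave them open and walk the path from the reactant end.

Two conventions go in the corner of the board. For the bonds, bond orders are Wiberg bond orders in the IAO basis and charges are IAO charges. For the energies, unless something else is named, an energy here is an electronic energy at B3LYP-D3(BJ)/def2-SVP in the gas phase, and a barrier is counted from the complex of the two partners.

We stop on the reactant side and look at the two gaps that have to close, the one between the carbons and the one between oxygen and carbon: at 26% of the stretch of the path in which the bonds change the electronic energy at B3LYP-D3(BJ)/def2-SVP in the gas phase is 14.4 kcal/mol above the complex of the two partners, with C3-C2 at 2.19 Å (bond order 0.29), O7-C8 at 2.45 Å (0.11).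

Going on from that point, we look for the top of the profile, and the transition state lies at 37% of the stretch of the path in which the bonds change. The height found there is a barrier in electronic energy above the complex of the two partners at B3LYP-D3(BJ)/def2-SVP in the gas phase that comes to 16.1 kcal/mol. On the same geometries, the second method yields a barrier in electronic energy above the complex of the two partners at ωB97M-V/def2-TZVP//B3LYP-D3(BJ)/def2-SVP in the gas phase that comes to 21.2 kcal/mol.

That leaves the question of sequence. To settle it we follow each new bond separately through its own change. According to the computed bond orders, C3-C2 reaches half of its change at 38% of the stretch of the path in which the bonds change, and O7-C8 reaches half of its change at 65% of that stretch. As for the sequence itself, along the path C3-C2 changes before O7-C8.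

Our closing stop is at the product end of the path. There we look at the same two contacts again, now as members of the new ring: at 99% of the stretch of the path in which the bonds change the electronic energy at B3LYP-D3(BJ)/def2-SVP in the gas phase is 19.5 kcal/mol below the complex of the two partners, with C3-C2 at 1.54 Å (bond order 0.98), O7-C8 at 1.59 Å (0.81).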